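`CC1(C)C[C@H:3]2[N:1]=[N:8][C@:4]1(C)[N:2]=[N:7]2>>CC1(C)C[CH:3]=[N:1][N:8]=[C:4]1C.[N:7]#[N:2]`

`CC(=O)N(C)[C@]1(C)C[C@@H:3]2[N:1]=[N:8][C@@:4]1(C)[N:2]=[N:7]2>>CC(=O)N(C)[C@]1(C)C[CH:3]=[N:1][N:8]=[C:4]1C.[N:7]#[N:2]`

Read from left to right, both reactions drawn here are of one class: each is a retro-Diels-Alder loss of dinitrogen from the bridged adduct of an azine and an alkene or allene.

The single change: one of the two methyl groups on the unlabelled quaternary ring carbon of the methyl member is replaced, in the acetyl(methyl)amino member, by an acetyl(methyl)amino group, attached through its nitrogen. That nitrogen also bears a methyl and an acetyl group, and none of these atoms carries a label. The quaternary carbon is bonded directly to C4, so the changed group sits next to an atom that loses a bond; its own carbon neither gains nor loses one. A ring methylene stands between that carbon and C3.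

Note the skeleton, the same in both reactants: a bridged cage with bridgehead carbons C3 and C4. C3 bears a hydrogen and C4 a methyl group. Three two-atom bridges join them: N1-N8, N2-N7, and the pair made of the methylene and the quaternary carbon. Each ring of the cage has six atoms.

Two bonds break, C4-N2 and N7-C3, and no bond forms between atoms that were apart. N2-N7 rises to a triple bond. C4-N8 rises to a double bond, C3-N1 rises to a double bond, and N1-N8 drops to a single bond.

Products: dinitrogen, from N2 and N7, plus a single ring of six atoms with two carbon-nitrogen double bonds joined through a nitrogen-nitrogen single bond. The changed group stays on its carbon in the ring product.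

The barriers are given in electronic energy, in the gas phase; for either member a barrier is the height above the reactant at its lowest located minimum; two barriers that lie 1.0 kcal/mol or less apart count as too close to call; one set of geometries, from B3LYP-D3(BJ)/def2-SVP, serves both levels.

The methyl member's barrier stands at 9.8 kcal/mol and the acetyl(methyl)amino member's at 8.8 kcal/mol at B3LYP-D3(BJ)/def2-SVP; with 1.0 kcal/mol between the two, the barriers are too close to call.

The methyl member comes to a barrier of 12.6 kcal/mol at ωB97M-V/def2-TZVP, the acetyl(methyl)amino member to one of 11.4 kcal/mol; the gap is 1.2 kcal/mol, and the lower barrier is the acetyl(methyl)amino member's.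

The change from B3LYP-D3(BJ)/def2-SVP to ωB97M-V/def2-TZVP moves the methyl member's barrier by +2.8 kcal/mol and the acetyl(methyl)amino member's by +2.6 kcal/mol; the gap, the acetyl(methyl)amino member's barrier less the methyl member's, goes from -1.0 kcal/mol to -1.2 kcal/mol: a move of 0.2 kcal/mol.

Over 416 counted pairs, made of 385 reactions of this class, 3.4 kcal/mol is the median size of a barrier's move and 0.2 kcal/mol that of a gap's; eight of ten gaps move by 0.4 kcal/mol or less; of the 71 pairs with a called gap at B3LYP-D3(BJ)/def2-SVP the order is the same at ωB97M-V/def2-TZVP for 56, the other way round for none and too close to call for 15; this pair is among those counted.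

Turning to a further pair of the class, what the gap is at B3LYP-D3(BJ)/def2-SVP serves as the estimate at ωB97M-V/def2-TZVP, and eight of ten stay within 0.4 kcal/mol of that; a single barrier is another matter: its median move, 3.4 kcal/mol, is at least twice the gap's, 0.2 kcal/mol; none of these numbers says how accurate either level is.

The gap of this pair moves by 0.2 kcal/mol, which lies within the 0.4 kcal/mol that covers eight cases of ten; the order of the two is too close to call at B3LYP-D3(BJ)/def2-SVP and called at ωB97M-V/def2-TZVP, with the acetyl(methyl)amino member the lower.

How often such an estimate holds was counted on some computed cases of the class; for further cases it may hold less often.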